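How much should I allow for when the barrier of this step is taken from one kind of calculation to another? Start with what stands at the reacting atoms in `O[CH:8]=[CH2:1].[H]/N=C(/N)[CH:7]=O>>[H]/N=C(/N)[C:7](=O)[CH2:1][CH2:8]O`: C8 carries a hydroxyl group and one hydrogen, C1 is the methylene end of the same double bond, and C7 carries a carbonyl oxygen, the hydrogen H7 and a carbon bearing an imine nitrogen and an amino group. In this step, as in every member of its class, a carbon-carbon bond forms, a carbon-hydrogen bond forms, a carbon-hydrogen bond breaks and a carbon-carbon double bond becomes a single bond; the members are steps that start from two molecules, all from a public data set and recomputed here. Membership goes by the changing bonds and by which of them share an atom, not by what else the molecules bear; the largest member has 10 non-hydrogen atoms. The two molecules are an enol and an aldehyde, both open chains as drawn. H7 changes its carbon: the C7-H7 bond breaks and the C8-H7 bond forms. The C1-C7 bond forms and joins the two molecules. The C8-C1 bond drops to a single bond. What is new in the product is the link from C7 through C1 to C8: C7 is now a ketone carbon bonded to C1, C1 is a methylene group between C7 and C8, and C8 bears two hydrogens, the former H7 among them, beside its hydroxyl group. At the saddle point the reacting atoms C8, C1, C7 and H7 form a ring of four atoms. Geometries from B3LYP-D3(BJ)/def2-SVP; on them electronic energies in the gas phase, barriers from the separated molecules. This step's barrier is 44.1 kcal/mol at B3LYP-D3(BJ)/def2-SVP and 47.4 kcal/mol at ωB97M-V/def2-TZVP: it moves by +3.3 kcal/mol. The 86 steps of its class computed alike show +3.6 kcal/mol in the median for that change, eight of ten between +1.1 kcal/mol and +5.8 kcal/mol: this step lies inside that span. The barrier at ωB97M-V/def2-TZVP of a next step computed alike is estimated by its barrier at B3LYP-D3(BJ)/def2-SVP with the class's median added, give or take 2.5 kcal/mol: the sum lay that near in eight of ten or more of the steps counted. This step's own barriers, 44.1 kcal/mol at B3LYP-D3(BJ)/def2-SVP and 47.4 kcal/mol at ωB97M-V/def2-TZVP, differ by 3.3 kcal/mol; the sum with the median, 47.7 kcal/mol, is 0.3 kcal/mol off, within the allowance. The 86 steps counted include this step.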